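`CC[C:1]#[N+:7][CH2-:4].c1cncc([C:2]#[CH:3])c1>>CC[C:1]1=[N:7][CH2:4][CH:3]=[C:2]1c1cccnc1`

`CC[C:1]#[N+:7][CH2-:4].CC(C)[C:2]#[CH:3]>>CC[C:1]1=[N:7][CH2:4][CH:3]=[C:2]1C(C)C`

Read from left to right, both reactions drawn here are of one class: each is a 1,3-dipolar cycloaddition of a nitrile ylide to an alkyne.

The nitrile ylide is the same in the 3-pyridyl member and the isopropyl member: a chain of C1, N7 and C4, with an ethyl group on C1, a formal plus charge on N7 and a formal minus charge on the methylene carbon C4. The partner in each member is a terminal alkyne: C3 carries a hydrogen and C2 carries the group. Two bonds form, C1-C2 and C4-C3, tying the two ends of the ylide to the two alkyne carbons. No bond breaks as drawn. The triple bond C2-C3 is drawn as a double bond in the product, and the carbon-nitrogen triple bond of the ylide is too. One group is changed, the one on C2, an atom that gains a bond. In the 3-pyridyl member that group is a pyridine ring, attached through a carbon with one ring carbon between it and the ring nitrogen. In the isopropyl member it is a branched three-carbon group, attached through its central carbon. Each product is a five-membered ring of one nitrogen and four carbons, with two double bonds in the ring. The ethyl group and the changed group stand on neighbouring ring carbons.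

Both kinds of energy are computed on one set of geometries, optimised at B3LYP-D3(BJ)/def2-SVP, with the harmonic frequencies from there; gaps of 1.0 kcal/mol or less are left uncalled; the numbers compared are barriers at B3LYP-D3(BJ)/def2-SVP in the gas phase; for either member a barrier is the height above the separated molecules; to get the zero-point-corrected energy, the harmonic vibrations' zero-point energy is added to the electronic energy.

The 3-pyridyl member's barrier stands at 3.2 kcal/mol and the isopropyl member's at 5.8 kcal/mol in electronic energy, a gap of 2.6 kcal/mol with the 3-pyridyl member as the lower.

In the zero-point-corrected energy one finds a barrier of 3.7 kcal/mol for the 3-pyridyl member and of 6.5 kcal/mol for the isopropyl member; between the two lies a gap of 2.8 kcal/mol, the 3-pyridyl member being the lower.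

Going from electronic energy to the zero-point-corrected energy, the barrier of the 3-pyridyl member moves by +0.5 kcal/mol, that of the isopropyl member by +0.7 kcal/mol; taken as the isopropyl member's barrier less the 3-pyridyl member's, the gap is +2.6 kcal/mol in electronic energy and +2.8 kcal/mol in the zero-point-corrected energy, a move of 0.2 kcal/mol.

Among 164 counted pairs that 191 reactions of the class form, the sizes of the moves have these medians: 0.9 kcal/mol for a barrier, 0.2 kcal/mol for a gap; for eight of ten gaps the move is 0.4 kcal/mol or less; of the 113 pairs whose gap is called in electronic energy, the order in the zero-point-corrected energy is the same in 108, the reverse in none and too close to call in 5; this pair is among those counted.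

If a further pair of this class is in question, the gap in the zero-point-corrected energy is usually found within 0.4 kcal/mol of the gap in electronic energy; against a gap's 0.2 kcal/mol, a barrier's own median move is 0.9 kcal/mol: twice as much or more; the 0.4 kcal/mol comes from the spread of the gaps' moves and says nothing of the error of the harmonic treatment.

This pair's gap moves by 0.2 kcal/mol, within the allowance of 0.4 kcal/mol; the pair's order holds: the 3-pyridyl member has the lower barrier in electronic energy and in the zero-point-corrected energy.

How often such an estimate holds was counted on some computed cases of the class; for further cases it may hold less often.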